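Let us begin with what the drawing gives us, `CC(C)O[C:6]([O:7][CH2:3][CH:2]=[CH2:4])=[CH2:8]`. C6 carries three things: the isopropoxy group through its own oxygen, the doubly bonded methylene end C8, and O7. From O7 the chain runs on to C3, a methylene, then to C2, and C2 is doubly bonded to the terminal methylene C4. We see no substituent beyond hydrogen on C8, C3, C2 or C4. The isopropoxy group is the one group that stands on any of the six reacting atoms.

Now we write the change across the board: `CC(C)O[C:6]([O:7][CH2:3][CH:2]=[CH2:4])=[CH2:8]>>CC(C)O[C:6](=[O:7])[CH2:8][CH2:4][CH:2]=[CH2:3]`. C8-C4 forms and O7-C3 breaks. C6-O7 rises to a double bond and C3-C2 rises to a double bond, while C8-C6 drops to a single bond and C2-C4 drops to a single bond. Reading the right-hand side, we have `[CH2:3]=[CH:2][CH2:4][CH2:8][C:6](=[O:7])OC(C)C`, an ester with a terminal double bond between C2 and C3.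

Where is the fork, then? Both paths change the same bonds and reach the same product. What separates them is a name: at the transition state the reacting atoms form a ring of six atoms, a chair on one path and a boat on the other.

What would one expect from the structures alone? The forecaster reasoned that the chair would keep the two allylic fragments staggered. It reasoned that the boat would force the partial bonds to eclipse and would push C6 and C2 toward each other. The forecaster thought that the isopropoxy group on C6 should lower both barriers about equally. It judged that nothing on this substrate would twist the chair or pay off the boat. The forecaster expected that the chair path would have the lower barrier, and that the margin would be the ordinary one for an acyclic system of this kind.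

The level is ωB97M-V/def2-TZVP//B3LYP-D3(BJ)/def2-SVP in the gas phase and the energies are given in electronic energy, unless something else is named; a barrier is counted from the reactant at its lowest located minimum. Now the order of the two paths. The blind forecast that the chair path would have the lower barrier holds: the barrier in electronic energy above the reactant at its lowest located minimum at ωB97M-V/def2-TZVP//B3LYP-D3(BJ)/def2-SVP in the gas phase on the boat path, 26.8 kcal/mol, is higher than that on the chair path, 23.9 kcal/mol. The size of the gap comes next: the blind forecast of 5.0 kcal/mol for the gap by which the chair path would lie below the other, both barriers taken in electronic energy above the reactant at its lowest located minimum at ωB97M-V/def2-TZVP//B3LYP-D3(BJ)/def2-SVP in the gas phase, came out 2.1 kcal/mol too large.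

We walk each path to its saddle point and ask how far the changing bonds have come. The bond orders are of Wiberg's kind, in the IAO basis, at B3LYP-D3(BJ)/def2-SVP. In the chair structure the calculation finds 2.44 Å for C8-C4 and 1.85 Å for O7-C3 at the chair transition state. At the chair transition state, O7-C3 is further along than C8-C4. Turning to the boat, the optimised structure has 2.54 Å for C8-C4 and 1.88 Å for O7-C3 at the boat transition state. O7-C3 is further along than C8-C4 at the boat transition state. The transition state is early in both paths.

Which quantities do the two saddle points share, and which set them apart? Setting them side by side, the two paths are about the same in the O7-C3 distance, the share of its change in bond order that C8-C4 has made and the share of its change in bond order that O7-C3 has made, all at the transition state. At the forming bond, C8-C4 at the boat transition state, 2.54 Å, is longer than that bond at the chair transition state, 2.44 Å. Both paths end in the ester, and the reaction energy in electronic energy between the separate, relaxed molecules of the two sides at ωB97M-V/def2-TZVP//B3LYP-D3(BJ)/def2-SVP in the gas phase on the chair path, -37.1 kcal/mol, and that on the boat path, -37.1 kcal/mol, are about the same.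

We can now close the comparison of the barriers. In the calculation, the barrier in electronic energy above the reactant at its lowest located minimum at ωB97M-V/def2-TZVP//B3LYP-D3(BJ)/def2-SVP in the gas phase of the boat path lies 2.9 kcal/mol above that of the chair path. With that gap, the chair path is favoured over the boat path, of the paths computed.

Does the C8-C4 distance at the transition state go along with the barrier?

In this pair the lower barrier in electronic energy above the reactant at its lowest located minimum at ωB97M-V/def2-TZVP//B3LYP-D3(BJ)/def2-SVP in the gas phase goes with the shorter C8-C4 distance at the transition state.

A last look goes to the geometry's own level. The barrier in electronic energy above the reactant at its lowest located minimum at B3LYP-D3(BJ)/def2-SVP in the gas phase on the chair path, 18.9 kcal/mol, is lower than that on the boat path, 21.3 kcal/mol.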